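Begin at the reactant end of the path, before any bond has started to change. The step is drawn as `CC(C)[N-:6]/[N+:1](C)=[N:7]/C.Cl[C:9]#[CH:8]>>CC(C)[N:6]1[N:1](C)[N:7](C)[C:9](Cl)=[CH:8]1`.

The molecule on the left holds a chain of three nitrogen atoms. N6 carries the isopropyl group and a formal negative charge. N1, in the middle of the chain, carries a methyl group and a formal positive charge, and N7, joined to N1 by a double bond, carries the other methyl group. The second molecule is a small alkyne: a triple bond joins C9, which bears the chlorine, to C8, which bears the hydrogen.

The step drawn here, read from left to right, is a 1,3-dipolar cycloaddition of an azimine to an alkyne.

The right-hand side shows what must change. Two bonds form, N7-C9 and N6-C8, one at each end of the nitrogen chain. The product as drawn holds a five-membered ring of N6, N1, N7, C9 and C8. N7-N1 drops to a single bond, and C9-C8 is drawn as a double bond, the one multiple bond left in the ring. Each nitrogen atom on the right carries three single bonds and no formal charge, and every group stays on the atom that bore it on the left.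

The structures settle which atoms end up bonded to which. They leave open where the energy peaks on the way, how high that peak stands, and how far the bonds have come there.

Throughout, energies are given in electronic energy at B3LYP-D3(BJ)/def2-SVP in the gas phase, unless something else is named, and a barrier is counted from the complex of the two partners. Likewise, bond orders are Wiberg bond orders in the IAO basis.

The pairs to look at are N7 with C9 and N6 with C8: 3% into the stretch of the path in which the bonds change, the electronic energy at B3LYP-D3(BJ)/def2-SVP in the gas phase stands at 8.5 kcal/mol above the complex of the two partners; N7-C9 is 2.57 Å long (bond order 0.07), N6-C8 is 2.57 Å long (0.07).

Where does the transition state lie? The transition state lies at 39% of the stretch of the path in which the bonds change.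

How high does it stand? The transition state has a barrier of 17.0 kcal/mol in electronic energy above the complex of the two partners at B3LYP-D3(BJ)/def2-SVP in the gas phase. Beside it stands a barrier of 19.6 kcal/mol in electronic energy above the complex of the two partners at ωB97M-V/def2-TZVP//B3LYP-D3(BJ)/def2-SVP in the gas phase.

How far have the bond changes come at that saddle point? Judged by how far the bond changes have come at the transition state, 30% on average (under 40% early, over 60% late), the transition state is early; the per cent of the stretch says where it lies on the way, which is another measure.

The path has a single stage.

Once more the pairs to look at are N7 with C9 and N6 with C8: 97% into the stretch of the path in which the bonds change, the electronic energy at B3LYP-D3(BJ)/def2-SVP in the gas phase stands at 33.9 kcal/mol below the complex of the two partners; N7-C9 is 1.47 Å long (bond order 1.04), N6-C8 is 1.61 Å long (0.93).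

The point at 97% of that stretch is not the path's end: its energy stands 14.6 kcal/mol above the minimum at the product end of the path. The step has a reaction energy in electronic energy between the minima at the two ends of the path at B3LYP-D3(BJ)/def2-SVP in the gas phase that comes to -48.5 kcal/mol.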